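`C[Se@:9](=[O:8])[C:2]1(C2CC2)CC[CH2:6]1`

The carbon that carries selenium, C2, is a ring carbon of a cyclobutane; besides the selenium it bears a cyclopropyl group, and its ring neighbour C6 is a methylene carbon holding H6: `C[Se@:9](=[O:8])[C:2]1(C2CC2)CC[CH2:6]1>>C[Se:9][OH:8].C1CC1[C:2]1=[CH:6]CC1`. The step drawn here, read from left to right, is a selenoxide syn elimination. In the reactant `C[Se@:9](=[O:8])[C:2]1(C2CC2)CC[CH2:6]1`, Se9 carries a methyl group, C2 and a double bond to O8, and it is drawn as a stereocentre. O8 bears no hydrogen. C6 has a second hydrogen beside H6, and the other two ring carbons are plain methylene groups. H6 passes from C6 to O8: the H6-C6 bond breaks and the H6-O8 bond forms. The C2-Se9 bond breaks in the same step, and C6-C2 rises to a double bond. Two molecules come out of the step. One is `C[Se:9][OH:8]`, in which Se9 and O8 are joined by a single bond and O8 bears the former H6. The other is `[CH:6]1=[C:2](C2CC2)CC1`, a cyclobutene whose new double bond joins C2, now bearing the cyclopropyl group as its one substituent, to C6, now bearing one hydrogen. Both barriers are electronic energies in the gas phase, counted from the reactant at its lowest located minimum, on geometries from B3LYP-D3(BJ)/def2-SVP. This step's barrier reads 18.6 kcal/mol at B3LYP/def2-SVP and 19.9 kcal/mol at B3LYP-D3(BJ)/def2-SVP, a move by +1.3 kcal/mol. Computed alike, 151 steps of its class show a median move of +0.8 kcal/mol; eight of ten of those steps lie between +0.1 kcal/mol and +1.9 kcal/mol: this step lies inside that span. The allowance is larger than the size of the class's median move, +0.8 kcal/mol, and carries more weight; the B3LYP-D3(BJ)/def2-SVP barrier of a next step computed alike is estimated from its B3LYP/def2-SVP barrier by adding the class's median, and 1.1 kcal/mol is the allowance: eight of ten or more of the steps counted came within the allowance. Before anything is added, this step's two barriers stand 1.3 kcal/mol apart; the median puts the sum at 19.4 kcal/mol, a distance of 0.5 kcal/mol: within the allowance. None of the 151 steps counted is this step. With the geometries unchanged, a better level, ωB97M-V/def2-TZVP, gives this step a barrier of 28.7 kcal/mol.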